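`C[N+:2](C)(C)[N-:7][C:8](=[O:9])[c:5]1ccc([N+](=O)[O-])cc1`

The bonds at issue are C5-N7, C5-C8 and N7-N2, in this reaction: `C[N+:2](C)(C)[N-:7][C:8](=[O:9])[c:5]1ccc([N+](=O)[O-])cc1>>C[N:2](C)C.O=[N+]([O-])c1cc[c:5]([N:7]=[C:8]=[O:9])cc1`. The step drawn here, read from left to right, is a Curtius-type rearrangement of an N-acyl aminimide, the carbon group passing from the acyl carbon to nitrogen as the tertiary amine leaves. On the left stands a single molecule, the aminimide. N2 bears three methyl groups and a formal positive charge, and it is bonded to N7, which bears a formal negative charge. N7 is also bonded to C8, a carbonyl carbon that is double-bonded to O9 and singly bonded to C5. C5 is a carbon of a benzene ring, and a nitro group stands on the ring carbon opposite C5. On the right stand two separate molecules. One is trimethylamine, whose nitrogen N2 carries no formal charge. The other is para-nitrophenyl isocyanate, in which N7 is bonded directly to the ring at C5 and also carries no formal charge. One bond forms and two break: C5-N7 is the new bond, C5-C8 is lost, and N7-N2 breaks. C8-N7 rises to a double bond. C8 has two neighbours on the right, N7 and O9, each joined to it by a double bond. N7 has C8 and N2 as neighbours on the left, C5 and C8 on the right. In the aminimide the chain from the ring runs C5, C8, N7, N2; in the isocyanate it runs C5, N7, C8, O9. All energies are electronic energies in the gas phase; a reaction energy is the difference between the separate, relaxed molecules of the two sides; one set of geometries, optimised at B3LYP-D3(BJ)/def2-SVP, serves both levels. The reaction energy of this step is -14.5 kcal/mol at M06-2X/def2-TZVP, -13.5 kcal/mol at ωB97M-V/def2-TZVP; that is a shift of +1.0 kcal/mol. In this class, with 33 steps counted, the shift has its median at +1.1 kcal/mol; +0.7 kcal/mol to +1.3 kcal/mol holds eight of ten; among those counted, this step lies inside that span. For a further step in this class, the estimate of the reaction energy at ωB97M-V/def2-TZVP is the value at M06-2X/def2-TZVP plus 1.1 kcal/mol, allowing 0.4 kcal/mol, as far as that span reaches from the median; what the margin covers is the shift's spread among the counted steps, not the error of either level. Applied to this step, the rule turns -14.5 kcal/mol into -13.4 kcal/mol (plus 1.1 kcal/mol), against -13.5 kcal/mol at ωB97M-V/def2-TZVP; the difference, 0.1 kcal/mol, is inside the margin; without the median shift the two values lie 1.0 kcal/mol apart.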